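`F[C:10]([CH:1]=[C:6]=[O:2])=[O:8].C[C:9]#[CH:3]>>C[c:9]1[c:6](=[O:2])[cH:1][c:10](F)[o:8][cH:3]1`

`c1cc([C:10]([CH:1]=[C:6]=[O:2])=[O:8])ccn1.C[C:9]#[CH:3]>>C[c:9]1[c:6](=[O:2])[cH:1][c:10](-c2ccncc2)[o:8][cH:3]1`

Taken from left to right as drawn, the one reaction is a [4+2] cycloaddition of an alpha-oxoketene with an alkyne to a 4H-pyran-4-one and so is the other.

One change separates the two: the group on C10 is a fluorine atom in the fluoro member and a 4-pyridyl ring in the 4-pyridyl member. Left-hand side of each: two molecules, the alpha-oxoketene and the alkyne. In the ketene, C10 carries that group and the carbonyl oxygen O8 and is joined to C1; C1 is double-bonded to C6, which ends in O2. In the alkyne, C9 carries a methyl group and is triple-bonded to C3. Right-hand side of each: one molecule, a six-membered ring of O8, C3, C9, C6, C1 and C10, with O2 as the ketone oxygen on C6. Two bonds are new in both members: O8-C3 forms and C6-C9 forms. No pair of atoms bonded on the left is unbonded on the right. O8-C10 drops to a single bond, and so does C1-C6. C3-C9, triple on the left, is a double bond on the right. C10-C1 rises to a double bond. The changed group sits directly on C10, an atom whose bonds change: on the left at the carbonyl carbon, on the right at the ring carbon between O8 and C1.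

The structures of reactants and products were optimised once, in the gas phase, and both media use them; the level B3LYP-D3(BJ)/def2-SVP and electronic energy are common to the four reaction energies; for both members the reaction energy is taken between the separate, relaxed molecules of the two sides, right-hand side less left-hand side; lower means more negative or less positive, and a lower member is named only where the two differ by more than 1.0 kcal/mol.

Taken in the gas phase, the reaction energy is -48.5 kcal/mol in the fluoro member's case and -63.1 kcal/mol in the 4-pyridyl member's; the two differ by 14.6 kcal/mol, with the 4-pyridyl member the lower.

In a conductor-like polarizable continuum model of acetonitrile the fluoro member shows a reaction energy of -46.8 kcal/mol, the 4-pyridyl member one of -61.9 kcal/mol, so that the 4-pyridyl member lies 15.1 kcal/mol lower.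

The difference, the 4-pyridyl member's reaction energy less the fluoro member's, is itself a reaction energy: that of a formal exchange, the 4-pyridyl member's reaction run forwards and the fluoro member's run backwards.

As the medium changes, the fluoro member's reaction energy shifts by +1.7 kcal/mol, the 4-pyridyl member's by +1.2 kcal/mol; the difference was -14.6 kcal/mol and becomes -15.1 kcal/mol: a change of 0.5 kcal/mol.

For this class the count runs over 333 pairs, which draw on 229 reactions: a pair's difference changes by a median of 0.4 kcal/mol, against 0.9 kcal/mol for a reaction energy alone, both as sizes; in eight pairs out of ten the change is 1.1 kcal/mol or less; a lower member can be named in the gas phase in 217 pairs: in the conductor-like model of acetonitrile the same member is lower in 196, the other in 1, and the call is too close in 20; that count includes this pair.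

If a further pair from the class is to be judged, estimate the difference in the conductor-like model of acetonitrile by the one in the gas phase; eight times out of ten the two lie within 1.1 kcal/mol; the lower member stays the lower in 196 of 217 pairs that can be ranked; single reaction energies are shifted at least twice as much, 0.9 kcal/mol against 0.4 kcal/mol in the median; the accuracy of the continuum model is not what these counts test.

This pair's own difference changes by 0.5 kcal/mol between the two settings, within the rule's 1.1 kcal/mol; and the 4-pyridyl member keeps the lower reaction energy from the gas phase to the conductor-like model of acetonitrile.

How often such an estimate holds was counted on some computed cases of the class; for further cases it may hold less often.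

The gas-phase reaction energies are better taken from ωB97M-V/def2-TZVP, which on the same geometries gives -42.5 kcal/mol for the fluoro member and -56.1 kcal/mol for the 4-pyridyl member.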